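Note to self on the cycloaddition of `C=CC(=C)S(C)(=O)=O` with `C=C[N+](=O)[O-]`. The forecaster could see the drawn structures, the list of bonds that change, the level, the medium and the exo label. It could see no energy, no length and no bond order from the calculation. The labelled reaction is `CS(=O)(=O)[C:1]([CH:4]=[CH2:6])=[CH2:9].O=[N+]([O-])[CH:8]=[CH2:7]>>CS(=O)(=O)[C:1]1=[CH:4][CH2:6][C@H:8]([N+](=O)[O-])[CH2:7][CH2:9]1`. For naming, partner A is `[CH2:6]=[CH:4][C:1](=[CH2:9])S(C)(=O)=O`, which bears C1, C4, C6 and C9, and partner B is `[CH2:7]=[CH:8][N+](=O)[O-]`, which bears C7 and C8.

What the drawings alone tell. C6-C8 forms and C9-C7 forms, so a six-membered carbon ring closes. C4-C1 rises to a double bond. C6-C4, C1-C9 and C8-C7 each drop to a single bond. The methylsulfonyl group stands on C1, and the nitro group stands on C8, while C7 is a plain methylene end.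

Now the forecast. The forecaster reasoned that the nitro group pulls electron density out of its alkene. It reasoned that the methylsulfonyl group does the same to the four-carbon unit. The forecaster concluded that both molecules pull the same way, so the usual stabilising pairing would be weakened. A barrier above that of the unsubstituted four-carbon unit with the same nitroalkene was therefore expected. On the lengths, the forecaster argued that C7 should be the carbon most ready to take up electron density. It expected C9 to bond to C7 tightly, and it expected that contact to be the short one. The forecaster thought that C8 would hang back, with its developing negative character spread onto the nitro oxygens. C6-C8 was therefore expected to be the long contact. Averaging over the two bonds, the forecaster judged that the transition state would be central.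

On to the computed geometry. The reacting atoms form a ring of six atoms at the exo saddle point, and along the path the bonds change in one stage. The optimised saddle point has a C6-C8 distance of 2.46 Å at the transition state. For this contact, the forecast of 2.52 Å for C6-C8 was 0.06 Å too long, which counts as a hit. The other new bond shows a C9-C7 distance of 2.11 Å. The forecast of 2.10 Å for C9-C7 was 0.01 Å too short, which counts as a hit. Side by side, C6-C8 at the transition state, 2.46 Å, is longer than C9-C7, 2.11 Å.

Next question: how far along are the bonds? A convention for my later reading: by bond order is meant the Wiberg bond order in the IAO basis, by charge the IAO charge, at B3LYP-D3(BJ)/def2-SVP. In these terms C6-C8 has covered 25% of the way to its product bond order at the transition state, and C9-C7 has covered 41% of the way to its product bond order. Over the pair, the two forming bonds have made 33% of their change in bond order on average. As to where the saddle point lies on the path, the blind forecast that the transition state would be central does not hold: this is an early transition state.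

The bonds that only change order are worth jotting down too. The four-carbon unit has a C4-C1 bond order of 1.32 at the transition state, a C6-C4 bond order of 1.60 and a C1-C9 bond order of 1.47. The nitroalkene keeps a C8-C7 bond order of 1.50.

The frontier orbitals come next, and here the gap from the HOMO of partner A to the LUMO of partner B at B3LYP-D3(BJ)/def2-SVP, 4.7 eV, is smaller than the gap from the HOMO of partner B to the LUMO of partner A at B3LYP-D3(BJ)/def2-SVP, 6.4 eV.

Last, the energies. Convention, to be kept in mind: unless something else is named, an energy here is an electronic energy at M06-2X/def2-TZVP on geometries from B3LYP-D3(BJ)/def2-SVP in the gas phase, and a barrier is counted from the separated molecules. Splitting the saddle point into its two distorted molecules, the electronic distortion energy of partner B at B3LYP-D3(BJ)/def2-SVP in the gas phase, 8.4 kcal/mol, is smaller than that of partner A, 16.8 kcal/mol. Against that cost stands an electronic interaction energy of -19.2 kcal/mol between the two distorted partners at the transition state at B3LYP-D3(BJ)/def2-SVP in the gas phase. The whole reaction comes with a reaction energy of -52.4 kcal/mol in electronic energy between the separate, relaxed molecules of the two sides at M06-2X/def2-TZVP//B3LYP-D3(BJ)/def2-SVP in the gas phase. The height of the saddle point depends on the functional, so I keep the whole spread: the barrier in electronic energy above the separated molecules in the gas phase, always with the saddle point and the minima on both sides as optimised at B3LYP-D3(BJ)/def2-SVP, comes to 5.9 kcal/mol at B3LYP-D3(BJ)/def2-SVP, 13.8 kcal/mol at B3LYP/6-31G(d), 8.4 kcal/mol at M06-2X/6-31G(d), 13.5 kcal/mol at ωB97X-D/def2-TZVP and 11.8 kcal/mol at M06-2X/def2-TZVP. Set against the value at the end of that list, the blind forecast of 19.0 kcal/mol for the barrier in electronic energy above the separated molecules at M06-2X/def2-TZVP//B3LYP-D3(BJ)/def2-SVP in the gas phase was 7.2 kcal/mol too high.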